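Let us start with what the drawing tells you. The reactant is `C/[C:9](N)=[C:2](/C)[NH:4][CH:3](C)[OH:7]`. Look at C3: it carries a methyl group, a hydrogen, the hydroxyl oxygen O7 and the nitrogen N4. N4 bears one hydrogen and is joined on its other side to C2. C2 has a methyl group and a double bond to C9, and C9 in turn carries a methyl group and an amino group. Now the product, `C[C@@:9](N)([OH:7])/[C:2](C)=[NH+:4]\[CH-:3]C`. Where is the hydroxyl group? It sits on C9, which now has four single bonds: to its methyl group, to the amino group, to O7 and to C2. C3 is drawn with a negative formal charge and N4 with a positive one, and the double bond is drawn between C2 and N4.

What must happen, then? C9-O7 forms and C3-O7 breaks. The hydroxyl group travels as a whole, keeping its hydrogen, from one end of the chain to the other. In the drawing C2-C9 drops to a single bond. Count the reacting atoms round: C3, N4, C2, C9 and O7. They form a ring of five atoms at the transition state.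

That leaves you with open questions. How high is the climb? Where on the path does the transition state lie? And where does the oxygen stand between its two carbons as you go along?

Two conventions come in here, and then we walk. On energies, barriers are counted from the minimum at the reactant end of the path; unless something else is named they are given in electronic energy, in the gas phase, at B3LYP-D3(BJ)/def2-SVP. On bonding, by bond order is meant the Wiberg bond order in the IAO basis.

Begin at the reactant end of the stretch and keep your eye on O7 and its two carbon partners. 1% into the stretch of the path in which the bonds change, the electronic energy at B3LYP-D3(BJ)/def2-SVP in the gas phase stands at 33.2 kcal/mol above the minimum at the reactant end of the path; C9-O7 is 2.21 Å long (bond order 0.07), C3-O7 is 1.48 Å long (0.90).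

Where does each of the two carbon-oxygen bonds reach its midpoint? For the new bond, C9-O7 is half changed at 47% of the stretch of the path in which the bonds change. For the old one, C3-O7 is half changed at 46% of that stretch. Is there a pause anywhere on the way? The computed path says that along the path the bonds change in one stage.

Now for the top. Where is it? In the calculation the transition state lies at 58% of the stretch of the path in which the bonds change, and judged by how far the bond changes have come, the transition state is late. How do the two bonds to oxygen compare there? The bond orders show that at the transition state, C9-O7 and C3-O7 are about equally far along.

How high is that top? The path itself has a barrier in electronic energy above the minimum at the reactant end of the path at B3LYP-D3(BJ)/def2-SVP in the gas phase that comes to 72.3 kcal/mol. A single-point energy on the same geometries yields a barrier in electronic energy above the minimum at the reactant end of the path at ωB97M-V/def2-TZVP//B3LYP-D3(BJ)/def2-SVP in the gas phase that comes to 74.9 kcal/mol.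

Go on past the top toward the product end, and look once again at O7, at its distance to C9 and at its distance to C3, and at the energy that goes with them. 76% into the stretch of the path in which the bonds change, the electronic energy at B3LYP-D3(BJ)/def2-SVP in the gas phase stands at 69.3 kcal/mol above the minimum at the reactant end of the path; C9-O7 is 1.53 Å long (bond order 0.81), C3-O7 is 2.15 Å long (0.16).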